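The question is which bonds change in the step `CC(C)/[CH:4]=[S+:8]/[O-:6].Brc1ccc([CH:5]=[CH2:2])cc1>>CC(C)[C@@H:4]1[S:8][O:6][CH2:2][C@H:5]1c1ccc(Br)cc1` and how high its barrier is.

The bonds change in a ring of five atoms at the saddle point, C4, S8, O6, C2 and C5, and this transition state is the exo one. Three of these atoms come from `CC(C)/[CH:4]=[S+:8]/[O-:6]`. There C4 carries a hydrogen and an isopropyl group and is double-bonded to S8, and S8, drawn with a positive formal charge, carries O6, drawn with a negative one. The other two atoms come from `[CH2:2]=[CH:5]c1ccc(Br)cc1`, where C5 carries the para-bromophenyl ring, C2 is the methylene end, and the two share a double bond. C4 and O6 are the outer atoms of their three-atom chain, and C5 and C2 are the two carbons that can receive them. The product `CC(C)[C@@H:4]1[S:8][O:6][CH2:2][C@H:5]1c1ccc(Br)cc1` shows how the ends pair up: C4 is joined to C5, the carbon with the bromophenyl ring, and O6 is joined to C2, the methylene carbon. Two bonds form in this step, C4-C5 and O6-C2. C4-S8 drops to a single bond, and C5-C2 drops to a single bond. The drawn product ring runs C4, S8, O6, C2, C5, and neither S8 nor O6 bears a formal charge there. C4 and C5 are stereocentres in the product, and the isopropyl group and the bromophenyl ring stand on these two neighbouring carbons. None of the bonds inside those two groups changes, and the bromine stays where it is on its ring.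

Energies are electronic, at B3LYP-D3(BJ)/def2-SVP; the barrier is counted from the complex of the two partners; each number in a solvent rests on single points at the gas-phase geometries and is set against the gas phase; 0.5 kcal/mol or less counts as about the same. For this step the calculation finds a barrier of 19.1 kcal/mol in the gas phase. For acetonitrile, the conductor-like model raises the barrier by 0.5 kcal/mol; SMD lowers it by 0.6 kcal/mol: the first counts as about the same as in the gas phase. For toluene, the conductor-like model raises the barrier by 0.3 kcal/mol; SMD lowers it by 0.8 kcal/mol: the first counts as about the same as in the gas phase. Acetonitrile and toluene leave the barrier about where the other does, 0.2 kcal/mol apart, both in the conductor-like model. The charges are IAO charges. The labelled atoms are C4, S8 and O6 of the reactant with the isopropyl group and C5 and C2 of the reactant with the bromophenyl ring, and at them C4-C5 forms, O6-C2 forms, C4-S8 drops to a single bond and C5-C2 drops to a single bond. Signs aside, the labelled atoms bear 0.55 e less charge at the transition state than at the reactant end of the path. In every 100 steps computed alike whose labelled atoms bear over 0.10 e less charge, signs aside, at the transition state, acetonitrile in the conductor-like model lowers the barrier in 31, raises it in 34 and leaves it about the same in 35: this step belongs to the 35 with about the same barrier; in SMD acetonitrile lowers this step's barrier. Oxidised sulfur needs a larger basis than def2-SVP. With the geometries unchanged, a better level, ωB97M-V/def2-TZVP, gives this step a gas-phase barrier of 26.9 kcal/mol.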